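The bonds that have to be made and broken can be named from the labels of `[CH:7]#[N+:6][S-:5].C[C:1](c1ncco1)=[O:8]>>C[C@:1]1(c2ncco2)[S:5][N:6]=[CH:7][O:8]1`. The step drawn here, read from left to right, is a 1,3-dipolar cycloaddition of a nitrile sulfide to a carbonyl group. C7-O8 and S5-C1 are new on the product side, and no pair of bonded atoms is parted. O8-C1 drops to a single bond, and C7-N6, drawn triple on the left, is drawn double on the right. The left side holds two molecules. The first is a chain of three heavy atoms: C7 carries one hydrogen and is joined to N6, which bears a formal positive charge, and N6 is joined to S5, which bears a formal negative charge. The second is a methyl ketone: its carbonyl carbon C1 carries a methyl group and an oxazole ring, attached through the ring carbon that stands between the ring nitrogen and the ring oxygen, and O8 is its carbonyl oxygen. The right side holds one molecule, with no formal charge on any atom. Its new five-membered ring contains C1, S5, N6, C7 and O8. C1 there bears four different groups, the methyl group, the oxazole ring, O8 and S5, and is drawn with one defined configuration. The geometries come from B3LYP-D3(BJ)/def2-SVP and stay the same at both levels; all energies are electronic energies in the gas phase; each reaction energy is taken between the separate, relaxed molecules of the two sides. The reaction energy of this step is -31.6 kcal/mol at B3LYP-D3(BJ)/def2-SVP, -28.5 kcal/mol at B3LYP-D3(BJ)/def2-TZVP, a shift of +3.1 kcal/mol. Over 63 counted steps of this class, the same change of level shifts the reaction energy by +2.9 kcal/mol in the median, by +2.2 kcal/mol to +3.5 kcal/mol in eight of ten; among those counted, this step lies inside that span. As to a further step of the class, its reaction energy at B3LYP-D3(BJ)/def2-SVP plus 2.9 kcal/mol stands for the one at B3LYP-D3(BJ)/def2-TZVP; the margin is 0.7 kcal/mol, that span's farthest reach from its median; what the margin covers is the shift's spread among the counted steps, not the error of either level. On this step: -31.6 kcal/mol plus 2.9 kcal/mol gives -28.7 kcal/mol, against -28.5 kcal/mol at B3LYP-D3(BJ)/def2-TZVP, 0.2 kcal/mol away, inside the margin. This step's reaction energy is better taken from ωB97M-V/def2-TZVP, which on the same geometries gives -38.7 kcal/mol.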